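`N#Cc1ccc([N:3]=[N+:8]=[N-:6])cc1.COC[CH:7]=[CH2:4]>>COC[C@@H:7]1[N:3](c2ccc(C#N)cc2)[N:8]=[N:6][CH2:4]1`

`CC(C)(C)[N:3]=[N+:8]=[N-:6].COC[CH:7]=[CH2:4]>>COC[C@H:7]1[N:3](C(C)(C)C)[N:8]=[N:6][CH2:4]1`

The pair shown is made of two reactions of a single class: each time, from left to right as drawn, a 1,3-dipolar cycloaddition of an azide to an alkene.

The single change between the two structures is the group on N3: a 4-cyanophenyl group in the 4-cyanophenyl member, a tert-butyl group in the tert-butyl member. The left-hand side of each reaction holds two molecules. One is an organic azide, a chain of three nitrogen atoms with N3 at the substituted end, N8 in the middle and N6 at the free end. The other is allyl methyl ether, whose carbon-carbon double bond joins C7, which carries the methoxymethyl group, to the terminal methylene carbon C4. The right-hand side of each reaction holds one molecule, with a five-membered ring of N3, N8, N6, C4 and C7. The bond changes are the same in both reactions. N3-C7 forms and N6-C4 forms; neither of these two bonds is present on the left-hand side. N3-N8 drops to a single bond, and C7-C4 drops to a single bond. No pair of atoms bonded on the left-hand side is unbonded on the right-hand side. The changed group is attached directly to N3, an atom whose bonds change, on both sides: at the end of the azide chain on the left, on a ring nitrogen on the right. In the 4-cyanophenyl member a carbon of the benzene ring is bonded to N3, and the cyano group stands para to N3, further off. In the tert-butyl member the central carbon, bearing three methyl groups, is bonded to N3.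

Structures are not part of the comparison: reactants and products are the gas-phase ones in both media; right-hand side less left-hand side, taken between the separate, relaxed molecules of the two sides: that is either member's reaction energy; lower means more negative or less positive, and a lower member is named only where the two differ by more than 1.0 kcal/mol; only the medium changes; the reaction energies stay electronic and at B3LYP-D3(BJ)/def2-SVP.

In the gas phase the reaction energy of the 4-cyanophenyl member is -31.0 kcal/mol and that of the tert-butyl member -28.1 kcal/mol: a difference of 2.9 kcal/mol, and the 4-cyanophenyl member lies lower.

The reaction energies in a conductor-like polarizable continuum model of toluene are -31.7 kcal/mol (the 4-cyanophenyl member) and -28.5 kcal/mol (the tert-butyl member); the two differ by 3.2 kcal/mol, with the 4-cyanophenyl member the lower.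

The difference, the tert-butyl member's reaction energy less the 4-cyanophenyl member's, is itself a reaction energy: that of a formal exchange, the tert-butyl member's reaction run forwards and the 4-cyanophenyl member's run backwards.

As the medium changes, the 4-cyanophenyl member's reaction energy shifts by -0.7 kcal/mol, the tert-butyl member's by -0.4 kcal/mol: the difference goes from +2.9 kcal/mol to +3.2 kcal/mol, a change of 0.3 kcal/mol.

For 837 counted pairs from 758 reactions of the class, the median shift of a reaction energy is 0.5 kcal/mol in size, the median change of a difference 0.3 kcal/mol; eight in ten differences change by 0.7 kcal/mol or less; 574 pairs can be ranked in the gas phase, and in the conductor-like model of toluene the ranking is unchanged in 541, reversed in none and lost, as too close, in 33; this pair is one of the pairs counted for the class.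

Given a further pair from this class, the difference in the gas phase serves as the estimate in the conductor-like model of toluene, to within 0.7 kcal/mol eight times out of ten; the lower member stays the lower in 541 of 574 pairs that can be ranked; for a single reaction energy the median shift is 0.5 kcal/mol: above a difference's 0.3 kcal/mol, yet under twice that; what is measured is the change of medium, not the error of the continuum model.

This pair: a change of 0.3 kcal/mol in the difference, within the 0.7 kcal/mol that covers eight pairs in ten; the ranking is the same both times: the 4-cyanophenyl member lies lower in the gas phase and in the conductor-like model of toluene.

How often such an estimate holds was counted on some computed cases of the class; for further cases it may hold less often.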